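Question: for the reaction `[H]/[C-:4]=[O+:2]\[H].CC(N)(O)[CH2:8]C>>CC(N)(O)[CH:8](C)[CH2:4][OH:2]`, describe how the bonds change along the computed path, locate the transition state and give the barrier.

Answer. Begin with the groups around the reacting atoms. In `[H]/[C-:4]=[O+:2]\[H]` the carbon C4 carries one hydrogen and a formal negative charge, and it is drawn with a double bond to O2, which carries one hydrogen and a formal positive charge. In `CC(N)(O)[CH2:8]C` the carbon C8 is a methylene carbon. On one side it bears a methyl group; on the other it is joined to a quaternary carbon that holds a methyl group, an amino group and a hydroxyl group. H8 is one of the two hydrogens on C8.

The product `CC(N)(O)[CH:8](C)[CH2:4][OH:2]` shows what has to happen. C4 ends up between C8 and H8: the bond C8-H8 breaks, the bond C8-C4 forms, and the bond C4-H8 forms. The bond C4-O2 drops to a single bond, and O2 becomes the oxygen of a hydroxymethyl group on C8. At the transition state C4, C8 and H8 make up a ring of three atoms, while O2 stands outside that ring.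

Three things are open. Do the three bonds of the ring change in one go or in separate phases? Where on the path does the transition state lie? How high is the barrier?

Two conventions are needed. On the bonding side, the charges are IAO charges and the bond orders are of Wiberg's kind, in the IAO basis. On the energy side, what follows is electronic energy at B3LYP-D3(BJ)/def2-SVP in the gas phase wherever nothing else is named, with each barrier counted from the complex of the two partners.

Now walk along the path from the reactant end. The thing to look at on the climb is how H8 stands between its old partner C8 and its new partner C4, and how close C4 has come to C8; at 50% of the stretch of the path in which the bonds change the electronic energy at B3LYP-D3(BJ)/def2-SVP in the gas phase is 18.9 kcal/mol above the complex of the two partners, with C4-H8 at 1.41 Å (bond order 0.31), C8-C4 at 2.42 Å (0.27), C8-H8 at 1.17 Å (0.63).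

As for the manner of the change, along the path the bonds change in one stage. For the place of the summit, the transition state lies at 60% of the stretch of the path in which the bonds change, and judged by how far the bond changes have come, the transition state is central.

Beyond the summit the same three distances are worth reading again, with an eye on where H8 now belongs; at 77% of the stretch of the path in which the bonds change the electronic energy at B3LYP-D3(BJ)/def2-SVP in the gas phase is 4.8 kcal/mol above the complex of the two partners, with C4-H8 at 1.10 Å (bond order 0.90), C8-C4 at 2.28 Å (0.72), C8-H8 at 1.91 Å (0.04).

What remains is the height of the summit. The path's own top corresponds to a barrier of 21.6 kcal/mol in electronic energy above the complex of the two partners at B3LYP-D3(BJ)/def2-SVP in the gas phase. A single-point energy on the same geometries yields a barrier of 27.1 kcal/mol in electronic energy above the complex of the two partners at ωB97M-V/def2-TZVP//B3LYP-D3(BJ)/def2-SVP in the gas phase.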